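Start with what sits on and next to the reacting atoms in `CC(C)C/[CH:7]=[CH:1]/[CH2:6][B:4]1OCCO1>>CC(C)C[C@@H:7]([CH:1]=[CH2:6])[B:4]1OCCO1`. The step drawn here, read from left to right, is a 1,3-borotropic shift of an allylboron compound. Take the left-hand side. At one end of the three-carbon allyl unit stands C6, a methylene carbon that holds boron, B4, and two hydrogens. In the middle stands C1, with one hydrogen. At the other end stands C7, with one hydrogen and an isobutyl group. C1-C7 is the double bond, drawn trans: the isobutyl group and C6 lie on opposite sides of it.

What else does boron carry? B4 bears two oxygens as well as C6, and a two-carbon bridge ties these oxygens together, so boron belongs to a five-membered ring of boron, two oxygens and two carbons. That ring is drawn the same on both sides of the arrow. Which atoms carry a formal charge? None, on either side.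

Now, which bonds change? B4-C7 forms, a new bond from boron to the other end of the allyl unit. B4-C6 breaks. C6-C1 rises to a double bond, and C1-C7 drops to a single bond. Every hydrogen stays on its carbon: C6 has two, C1 has one and C7 has one.

What is new in the product? C7 now bears boron, its hydrogen, the isobutyl group and C1, which makes it a stereocentre, drawn as one configuration. C1 and C6 form a terminal vinyl group, with C6 as its methylene end.

Geometries from B3LYP-D3(BJ)/def2-SVP; on them electronic energies in the gas phase, barriers from the reactant at its lowest located minimum. This step's barrier is 39.3 kcal/mol at M06-2X/def2-TZVP and 40.9 kcal/mol at ωB97M-V/def2-TZVP: it moves by +1.6 kcal/mol. Eight of ten of the 87 steps of its class computed alike show a move between +1.2 kcal/mol and +1.8 kcal/mol, with a median of +1.6 kcal/mol: this step lies inside that span. A next step of this class computed alike: its barrier at M06-2X/def2-TZVP plus the class's median, give or take 0.4 kcal/mol, is what to expect at ωB97M-V/def2-TZVP: it held in eight of ten or more of these steps. On this step itself 39.3 kcal/mol with the median added gives 40.9 kcal/mol, 0.0 kcal/mol from the 40.9 kcal/mol at ωB97M-V/def2-TZVP: within that allowance; with nothing added the two barriers lie 1.6 kcal/mol apart; this step is itself among the 87 steps counted.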